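Exam question: for the step `COC(=O)C[N+:5](=[CH2:4])[O-:3].CC[C:7]#[CH:6]>>CC[C:7]1=[CH:6][CH2:4][N:5](CC(=O)OC)[O:3]1`, how high is the barrier, how long are the two forming bonds at the transition state, and where on the path does that transition state lie?

Answer: a forecaster would see the structures, the bonds that change, the level and the medium, and it would see no number of the calculation. The step drawn here, read from left to right, is a 1,3-dipolar cycloaddition of a nitrone to an alkyne. Partner A is `[CH2:4]=[N+:5]([O-:3])CC(=O)OC`, which bears O3, C4 and N5, and partner B is `[CH:6]#[C:7]CC`, which bears C6 and C7.

The drawing can be read directly. C4 is the methylene end of the nitrone, double-bonded to N5. O3 is the other end, single-bonded to N5, and it bears the formal negative charge while N5 bears the formal positive one. N5 also carries a methylene group linked to the ester group. C6 is the terminal alkyne carbon with its hydrogen, and C7 is the internal alkyne carbon, which carries the ethyl group. Two bonds form, C4-C6 and O3-C7. C4-N5 drops to a single bond. C6-C7 is drawn triple on the left and double on the right. The ring of the product holds five atoms: O3, N5, C4, C6 and C7.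

The forecaster reasoned that the contact between C4 and the terminal carbon C6 would be the dominant frontier orbital contact. It reasoned that O3 would approach the internal carbon C7 and lag. The forecaster expected C4-C6 at the transition state to be the shorter of the two forming bonds. The forecaster judged that an alkyne would be a poorer dipolarophile than a comparably substituted alkene since the alkyne must bend considerably. The forecaster assumed that the alkyl group on this alkyne would bring no activation. The forecaster judged the ester group too remote from the reacting atoms to do more than mildly lower the nitrone orbital energies. From these points the forecaster inferred a value for the barrier above the separated molecules. The forecaster pictured both forming bonds as still long at the transition state and the alkyne as only partly bent, and it concluded that the transition state would be central.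

The calculation now takes over, beginning with the geometry. Along the path the bonds change in one stage. The optimised saddle point has a C4-C6 distance of 2.19 Å at the transition state. The forecast of 2.15 Å for C4-C6 is 0.04 Å shorter than the calculated value and counts as a hit. Turning to the carbon-oxygen contact, the same structure has an O3-C7 distance of 2.19 Å. The forecast of 2.35 Å for O3-C7 is 0.16 Å longer than the calculated value. For scale, the path ends with a C4-C6 distance of 1.51 Å at the product end of the path and an O3-C7 distance of 1.37 Å.

Next comes the electronic description of the saddle point. Bond orders are Wiberg bond orders in the IAO basis and charges are IAO charges, at B3LYP-D3(BJ)/def2-SVP. The two new contacts appear as C4-C6 with a bond order of 0.34 at the transition state and O3-C7 with a bond order of 0.27. Among the bonds already present, the structure shows C4-N5 with a bond order of 1.39, C6-C7 with a bond order of 2.51 and N5-O3 with a bond order of 1.23. C4-C6 stands at 33% of its change in bond order, and O3-C7 stands at 25% of its change in bond order. The two forming bonds have made 29% of their change in bond order on average. As to the place of the saddle point on the path, the blind forecast that the transition state would be central does not hold: the transition state is early.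

The charges on the reacting atoms can be followed along the same path. Partner A starts with -0.26 e on C4 at the reactant end of the path and -0.49 e on O3. At the saddle point it carries -0.19 e on C4 at the transition state and -0.45 e on O3. Partner B starts with -0.27 e on C6 at the reactant end of the path and -0.01 e on C7. At the saddle point it carries -0.28 e on C6 at the transition state and 0.03 e on C7. Each partner as a whole stands at its own value, with a net charge of 0.00 e on partner A at the transition state and a net charge of 0.00 e on partner B at the transition state.

The orbital levels of the isolated molecules come next: the HOMO of partner A at -6.3 eV at B3LYP-D3(BJ)/def2-SVP and the LUMO of partner A at -0.9 eV at B3LYP-D3(BJ)/def2-SVP. Alongside them stand the HOMO of partner B at -7.3 eV at B3LYP-D3(BJ)/def2-SVP and the LUMO of partner B at 1.0 eV at B3LYP-D3(BJ)/def2-SVP. The gap from the HOMO of partner A to the LUMO of partner B at B3LYP-D3(BJ)/def2-SVP, 7.3 eV, is larger than the gap from the HOMO of partner B to the LUMO of partner A at B3LYP-D3(BJ)/def2-SVP, 6.4 eV.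

The energies close the answer. Unless something else is named, an energy here is an electronic energy at PBE0-D3(BJ)/def2-TZVP on geometries from B3LYP-D3(BJ)/def2-SVP in the gas phase and a barrier is counted from the separated molecules. Reaching the shape of the saddle point has a price for each partner, and the electronic distortion energy of partner B at B3LYP-D3(BJ)/def2-SVP in the gas phase, 8.4 kcal/mol, is smaller than that of partner A, 13.2 kcal/mol. Against this stands an electronic interaction energy of -17.0 kcal/mol between the two distorted partners at the transition state at B3LYP-D3(BJ)/def2-SVP in the gas phase. The step as a whole comes to a -56.6 kcal/mol reaction energy at PBE0-D3(BJ)/def2-TZVP//B3LYP-D3(BJ)/def2-SVP in the gas phase, in electronic energy, between the separate, relaxed molecules of the two sides. Two continuum models serve as a check on the surroundings. Going from the gas phase to the SMD (solvation model based on density) continuum model of toluene at B3LYP-D3(BJ)/def2-SVP, in electronic energy, raises the barrier, counted from the separated molecules, by 2.3 kcal/mol. Going from the gas phase to the SMD (solvation model based on density) continuum model of acetonitrile at B3LYP-D3(BJ)/def2-SVP, in electronic energy, raises the barrier, counted from the separated molecules, by 4.1 kcal/mol. Level after level on the same structures (the saddle point and the minima on both sides, from B3LYP-D3(BJ)/def2-SVP), the barrier in electronic energy above the separated molecules in the gas phase reads 4.7 kcal/mol at B3LYP-D3(BJ)/def2-SVP, 10.9 kcal/mol at M06-2X/def2-TZVP, 10.2 kcal/mol at ωB97M-V/def2-TZVP, 12.3 kcal/mol at ωB97X-D/def2-TZVP and 8.0 kcal/mol at PBE0-D3(BJ)/def2-TZVP. The blind forecast of 17.0 kcal/mol for the barrier in electronic energy above the separated molecules at PBE0-D3(BJ)/def2-TZVP//B3LYP-D3(BJ)/def2-SVP in the gas phase lies 9.0 kcal/mol over the calculated value.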